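Take the reactant end of the path, with every bond as drawn on the left: `[CH:6]#[N+:8][CH2-:9].FC(F)(F)[C:2](C1CC1)=[O:3]>>FC(F)(F)[C@@:2]1(C2CC2)[CH:6]=[N:8][CH2:9][O:3]1`. The step drawn here, read from left to right, is a 1,3-dipolar cycloaddition of a nitrile ylide to a carbonyl group.

The first partner is a chain of three heavy atoms. C6 carries one hydrogen and a triple bond to N8, N8 carries the formal plus charge, and C9 is a methylene end with the formal minus charge. The second partner is a ketone. Its carbonyl carbon C2 bears a trifluoromethyl group and a cyclopropyl group, and C2 is double-bonded to O3.

Now read the right-hand side. Each end of the chain is joined to one end of the carbonyl group: C6 to C2 and C9 to O3. Two bonds form, C6-C2 and C9-O3, and C2-O3 drops to a single bond. The product is a ring of five atoms. Going round it gives C2, C6, N8, C9, O3 and back to C2, with one carbon-nitrogen double bond in the ring. C2 keeps both of its groups and becomes a stereocentre, C6 keeps its hydrogen, and C9 ends up as a methylene between N8 and O3. The cyclopropyl ring and the trifluoromethyl group are drawn unchanged on both sides.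

Someone planning this step wants three things from the calculation: where the transition state lies, how high the climb is, and in what sequence the two new bonds appear.

One note on the energies: what follows is electronic energy at B3LYP-D3(BJ)/def2-SVP in the gas phase, with each barrier counted from the complex of the two partners, wherever nothing else is named. One note on the bonds: by bond order is meant the Wiberg bond order in the IAO basis.

Now look at C6 and C2, and at C9 and O3, the two pairs of atoms that have to join: the point at 2% of the stretch of the path in which the bonds change has an electronic energy at B3LYP-D3(BJ)/def2-SVP in the gas phase of 0.7 kcal/mol above the complex of the two partners, with 2.46 Å for C6-C2 (bond order 0.14), 2.76 Å for C9-O3 (0.05).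

Where does the transition state lie? The transition state is reached at 32% of the stretch of the path in which the bonds change. How high is that point? The calculation finds a barrier of 2.4 kcal/mol at B3LYP-D3(BJ)/def2-SVP in the gas phase, in electronic energy, above the complex of the two partners. Beside it stands a barrier of 2.4 kcal/mol at ωB97M-V/def2-TZVP//B3LYP-D3(BJ)/def2-SVP in the gas phase, in electronic energy, above the complex of the two partners.

The same four atoms, C6, C2, C9 and O3, are the ones to read there: the point at 32% of the stretch of the path in which the bonds change has an electronic energy at B3LYP-D3(BJ)/def2-SVP in the gas phase of 2.4 kcal/mol above the complex of the two partners, with 2.09 Å for C6-C2 (bond order 0.36), 2.48 Å for C9-O3 (0.15).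

At 32% of that stretch the path is not yet at its end: the energy there lies 51.6 kcal/mol above the minimum at the product end of the path. The step carries a reaction energy of -49.2 kcal/mol at B3LYP-D3(BJ)/def2-SVP in the gas phase, in electronic energy, between the minima at the two ends of the path.

Do the two new bonds change together or one after the other? Along the path C6-C2 changes before C9-O3. For steps of this kind the more reliable ωB97M-V/def2-TZVP puts the reaction energy about 7 kcal/mol lower than B3LYP-D3(BJ)/def2-SVP does, which would make it about -56 kcal/mol for this step.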